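`CO[C@@:1]12[CH:3]=[CH:7][C@@H:10]([C:4](=O)[O:6]1)[CH:2]=[C:8]2C(F)(F)F>>CO[c:1]1[cH:3][cH:7][cH:10][cH:2][c:8]1C(F)(F)F.O=[C:4]=[O:6]`

`CO[C@:1]12[CH:3]=[CH:7][C@H:10]([C:4](=O)[O:6]1)[CH:2]=[C:8]2SC>>CO[c:1]1[cH:3][cH:7][cH:10][cH:2][c:8]1SC.O=[C:4]=[O:6]`

Read from left to right, both reactions drawn here are of one class: each is a retro-Diels-Alder loss of carbon dioxide from the bicyclic adduct of a 2-pyrone and an alkyne.

The single change between the two structures is the group on C8: the trifluoromethyl member carries a trifluoromethyl group there, and the methylthio member carries a methylthio group, attached through sulfur. Each reactant is a bicyclic lactone whose bridgehead carbons are C1 and C10. C1 bears a methoxy group and C10 a hydrogen. Three bridges join these two atoms: the two-carbon unit of C3 and C7, the two-carbon unit of C2 and C8, and the lactone unit of C4 and O6, in which C4 is the carbonyl carbon. The carbon bridges hold the drawn double bonds C7-C3 and C2-C8.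

In both reactions two bonds break, C10-C4 and C1-O6, and no bond forms between atoms that were apart. C4 and O6 depart with the carbonyl oxygen as carbon dioxide, and O6-C4 rises to a double bond. C10-C7, C10-C2, C3-C1 and C1-C8 gain double-bond character, and the six carbons C1, C3, C7, C10, C2 and C8 make up a benzene ring, with C7-C3 and C2-C8 among its bonds. C8 is not an end of either breaking bond; it is bonded directly to C1, an end of C1-O6, and it stands two bonds from C10, through C2. The products are carbon dioxide and a benzene ring that bears the methoxy group on C1 and, on the neighbouring C8, the trifluoromethyl group in the trifluoromethyl member or the methylthio group in the methylthio member.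

Both members' barriers are counted from the reactant at its lowest located minimum; electronic energy and the gas phase apply to every barrier here; both levels use one set of geometries, optimised at B3LYP-D3(BJ)/def2-SVP; no lower barrier is named where the two lie within 1.0 kcal/mol. At B3LYP-D3(BJ)/def2-SVP the barrier is 7.0 kcal/mol for the trifluoromethyl member and 8.9 kcal/mol for the methylthio member; the trifluoromethyl member's is the lower by 1.9 kcal/mol. At ωB97M-V/def2-TZVP the calculation gives 10.9 kcal/mol for the trifluoromethyl member and 13.1 kcal/mol for the methylthio member; between the two lies a gap of 2.2 kcal/mol, the trifluoromethyl member being the lower. The change from B3LYP-D3(BJ)/def2-SVP to ωB97M-V/def2-TZVP moves the trifluoromethyl member's barrier by +3.9 kcal/mol and the methylthio member's by +4.2 kcal/mol; taken as the methylthio member's barrier less the trifluoromethyl member's, the gap is +1.9 kcal/mol at B3LYP-D3(BJ)/def2-SVP and +2.2 kcal/mol at ωB97M-V/def2-TZVP, a move of 0.3 kcal/mol. With 329 pairs of 247 reactions of this class counted, a gap moves by 0.2 kcal/mol in the median where a barrier moves by 4.9 kcal/mol (sizes alone), and by 0.4 kcal/mol or less in eight pairs of ten; the order that is called at B3LYP-D3(BJ)/def2-SVP, in 129 pairs, stands at ωB97M-V/def2-TZVP in 118, is turned round in none and is too close to call in 11; the class's count takes in this pair too. If a further pair of this class is in question, the gap at ωB97M-V/def2-TZVP is estimated as the gap at B3LYP-D3(BJ)/def2-SVP, plus or minus 0.4 kcal/mol in eight cases of ten; a barrier by itself moves by 4.9 kcal/mol in the median, at least twice as far as a gap (0.2 kcal/mol); how true either level is lies outside these numbers. The gap of this pair moves by 0.3 kcal/mol, which lies within the 0.4 kcal/mol that covers eight cases of ten; the trifluoromethyl member has the lower barrier at B3LYP-D3(BJ)/def2-SVP and at ωB97M-V/def2-TZVP alike: the order holds.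

How often such an estimate holds was counted on some computed cases of the class; for further cases it may hold less often.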